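In `CC(=O)[CH:4]=[N+:8]=[N-:2].C/[CH:6]=[N:5]/c1ccc(F)cc1>>CC(=O)[C@H:4]1[N:8]=[N:2][N:5](c2ccc(F)cc2)[C@@H:6]1C` two bonds have to be made, C4-C6 and N2-N5. No bond breaks in the drawing: C4-N8 drops to a single bond, and C6-N5 drops to a single bond. C4 keeps its carbonyl group, C6 its methyl group and N5 its fluorophenyl ring, and C4, N8, N2, N5 and C6 end up in one five-membered ring. The step drawn here, read from left to right, is a 1,3-dipolar cycloaddition of a diazo compound to an imine. In the calculation the reacting atoms at the transition state form a ring of five atoms, and the carbonyl group on C4 is s-trans.

What does it cost to reach that point? Is there one number for it? Counted from where, and with which method? How far does a solvent move it?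

Here the level is ωB97M-V/def2-TZVP//B3LYP-D3(BJ)/def2-SVP in the gas phase, energies are told in electronic energy and a barrier is measured from the separated molecules, save where something else is named. For this step the calculation arrives at a barrier that comes to 20.7 kcal/mol in electronic energy above the separated molecules at ωB97M-V/def2-TZVP//B3LYP-D3(BJ)/def2-SVP in the gas phase.

A chemist who starts the count at another place meets a barrier that comes to 28.3 kcal/mol in electronic energy above the complex of the two partners at ωB97M-V/def2-TZVP//B3LYP-D3(BJ)/def2-SVP in the gas phase. How far apart do the two starting points lie? Counted from the complex of the two partners the barrier in electronic energy at B3LYP-D3(BJ)/def2-SVP in the gas phase is 10.8 kcal/mol higher than counted from the separated molecules. The depth of the complex is no sharp number here: in a double-zeta basis close partners borrow each other's basis functions, and that lowers both the complex and the transition state by a few kcal/mol against the separated molecules.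

Now hold the structures fixed and swap the method. Does the barrier stay put? With the saddle point and the minima on both sides kept as optimised at B3LYP-D3(BJ)/def2-SVP, the barrier in electronic energy above the separated molecules in the gas phase comes to 17.4 kcal/mol at B3LYP-D3(BJ)/def2-SVP, 15.9 kcal/mol at B3LYP-D3(BJ)/6-31G(d), 19.4 kcal/mol at ωB97X-D/def2-SVP and 20.7 kcal/mol at ωB97M-V/def2-TZVP. Set against the method that produced the geometries, the gaps are easy to read. With B3LYP-D3(BJ)/def2-SVP as the reference, B3LYP-D3(BJ)/6-31G(d)//B3LYP-D3(BJ)/def2-SVP gives a barrier, counted from the separated molecules, that is 1.5 kcal/mol lower, in electronic energy in the gas phase. On the same footing, with B3LYP-D3(BJ)/def2-SVP as the reference, ωB97X-D/def2-SVP//B3LYP-D3(BJ)/def2-SVP gives a barrier, counted from the separated molecules, that is 2.0 kcal/mol higher, in electronic energy in the gas phase.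

Last comes the solvent, a choice every synthetic chemist makes: two solvents, each treated in two ways. The barrier, counted from the separated molecules, rises by 1.5 kcal/mol on the way from the gas phase into a conductor-like polarizable continuum model of acetonitrile, at B3LYP-D3(BJ)/def2-SVP, in electronic energy. In the same solvent, the barrier, counted from the separated molecules, moves by 0.6 kcal/mol on the way from the gas phase into the SMD (solvation model based on density) continuum model of acetonitrile, at B3LYP-D3(BJ)/def2-SVP, in electronic energy: the two values count as about the same. In the second solvent, the barrier, counted from the separated molecules, moves by 0.8 kcal/mol on the way from the gas phase into a conductor-like polarizable continuum model of toluene, at B3LYP-D3(BJ)/def2-SVP, in electronic energy: the two values count as about the same. In the same solvent again, the barrier, counted from the separated molecules, moves by 1.0 kcal/mol on the way from the gas phase into the SMD (solvation model based on density) continuum model of toluene, at B3LYP-D3(BJ)/def2-SVP, in electronic energy: the two values count as about the same.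

Where does the step lead? The ring product closes the path. The step has a reaction energy that comes to -14.4 kcal/mol in electronic energy between the minima at the two ends of the path at ωB97M-V/def2-TZVP//B3LYP-D3(BJ)/def2-SVP in the gas phase. The calculation also gives a reaction energy that comes to -9.9 kcal/mol in electronic energy between the minima at the two ends of the path at B3LYP-D3(BJ)/def2-SVP in the gas phase.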